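The question is how high the barrier of the step `CC[N+:8](=[CH2:9])[O-:7].C/[CH:6]=[CH:3]/[N+](=O)[O-]>>CC[N:8]1[CH2:9][C@H:3]([N+](=O)[O-])[C@@H:6](C)[O:7]1` stands, how long the two forming bonds are at its transition state, and where on the path that transition state lies.

Seeing these structures, the forecaster reasoned that the nitrone would be the electron-rich component and the alkene with its nitro group the electron-poor one. As drawn, from left to right, this step is a 1,3-dipolar cycloaddition of a nitrone to an alkene. To fix the names, partner A is `[CH2:9]=[N+:8]([O-:7])CC`, which bears O7, N8 and C9, and partner B is `C/[CH:6]=[CH:3]/[N+](=O)[O-]`, which bears C3 and C6.

The drawing can be read directly. In partner A, N8 carries a formal positive charge, O7 carries a formal negative charge, and C9 is doubly bonded to N8, which also bears the ethyl group. In partner B, C3 and C6 share the double bond; C3 bears the nitro group and C6 bears the methyl group. The product is a ring of five atoms, running from N8 through C9, C3 and C6 to O7 and back to N8. C9-C3 and O7-C6 are the new bonds, C9-N8 drops to a single bond, and C3-C6 drops to a single bond.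

From there the forecaster argued that the nitro group should polarize the alkene and that C6, the carbon beta to it, should be the electrophilic site. O7 was thought to be the most nucleophilic end of partner A. The forecaster concluded that O7-C6 should be noticeably shorter than C9-C3 at the transition state. C9-C3 was expected to stay behind because the nitro group on C3 should stabilize the partial negative charge building there. Two sigma bonds gained at the cost of two pi bonds should make the step strongly exothermic; the forecaster concluded that the transition state should come early, with both new bonds still long. The forecaster also expected the nitro group to lower the barrier against that of an unactivated alkene.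

Now to the calculation, where unless the sentence names something else, read every energy as electronic energy at PBE0-D3(BJ)/def2-TZVP on geometries from B3LYP-D3(BJ)/def2-SVP in the gas phase and every barrier as measured from the complex of the two partners. The frontier orbitals of the separate molecules come first: the calculation places the HOMO of partner A at -6.1 eV at B3LYP-D3(BJ)/def2-SVP and the LUMO of partner B at -2.4 eV at B3LYP-D3(BJ)/def2-SVP, and on the other side the HOMO of partner B at -8.0 eV at B3LYP-D3(BJ)/def2-SVP and the LUMO of partner A at -0.7 eV at B3LYP-D3(BJ)/def2-SVP. Setting each occupied orbital against the empty one of the other molecule, the gap from the HOMO of partner B to the LUMO of partner A at B3LYP-D3(BJ)/def2-SVP, 7.3 eV, is larger than the gap from the HOMO of partner A to the LUMO of partner B at B3LYP-D3(BJ)/def2-SVP, 3.7 eV.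

How high is the step? The saddle point connecting the two ends carries a single imaginary frequency of 382i cm-1. Along the path the bonds change in one stage. For the climb to this saddle point the calculation arrives at a barrier of 10.3 kcal/mol above the complex of the two partners, in electronic energy at PBE0-D3(BJ)/def2-TZVP//B3LYP-D3(BJ)/def2-SVP in the gas phase. The blind forecast of 11.5 kcal/mol for the barrier in electronic energy above the complex of the two partners at PBE0-D3(BJ)/def2-TZVP//B3LYP-D3(BJ)/def2-SVP in the gas phase turned out 1.2 kcal/mol too high, which counts as a hit.

What goes into that climb can be split by molecule. Reaching the saddle geometry takes 13.1 kcal/mol of electronic energy to distort partner A into its transition-state shape at B3LYP-D3(BJ)/def2-SVP in the gas phase. The other molecule requires 12.1 kcal/mol of electronic energy to distort partner B into its transition-state shape at B3LYP-D3(BJ)/def2-SVP in the gas phase. Against these costs stands an electronic interaction energy of -26.3 kcal/mol between the two distorted partners at the transition state at B3LYP-D3(BJ)/def2-SVP in the gas phase. For the step as a whole, the calculation has a -25.6 kcal/mol reaction energy between the minima at the two ends of the path, in electronic energy at PBE0-D3(BJ)/def2-TZVP//B3LYP-D3(BJ)/def2-SVP in the gas phase.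

How long are the forming bonds? The optimised structure has C9-C3 measuring 2.21 Å at the transition state. The forecast of 2.35 Å for C9-C3 turned out 0.14 Å too long, which counts as a hit. The carbon-oxygen bond in that structure shows O7-C6 measuring 1.94 Å; the forecast of 2.08 Å for O7-C6 turned out 0.14 Å too long, which counts as a hit. The finished ring has C9-C3 measuring 1.53 Å at the product end of the path and O7-C6 measuring 1.43 Å. In the motion across the saddle point, C9-C3 makes up 64% of the stretching of the two forming bonds in the imaginary mode, and O7-C6 makes up 36% of the stretching of the two forming bonds in the imaginary mode.

That leaves the place of the transition state on the path, and here bond orders are Wiberg bond orders in the IAO basis and charges are IAO charges, at B3LYP-D3(BJ)/def2-SVP. The bond order of C9-C3 at the transition state, 0.35, is smaller than that of O7-C6, 0.44. The other three ring bonds show a bond order of 1.42 for C9-N8 at the transition state, a bond order of 1.37 for C3-C6 and a bond order of 1.18 for N8-O7. Counted as progress, C9-C3 stands at 34% of its change in bond order, and O7-C6 stands at 45% of its change in bond order. On average the two forming bonds stand at 40% of their change in bond order. The blind forecast that the transition state would be early holds: the transition state is early.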